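Start with what sits on the reacting atoms. In the dipole `N#C[C:9]#[N+:2][O-:4]` the carbon C9 carries a cyano group and is joined through N2 to the oxide oxygen O4. In the alkene `CC(=O)/[CH:3]=[CH:8]/Cl` C3 bears the acetyl group and C8 bears the chlorine, the two groups trans across the double bond. The product `CC(=O)[C@H:3]1[O:4][N:2]=[C:9](C#N)[C@@H:8]1Cl` has a new ring: C9-C8 forms and O4-C3 forms, C8-C3 drops to a single bond, C9-N2 drops from a triple to a double bond, and the reacting atoms make a ring of five at the transition state, where the acetyl carbonyl group is s-cis to the reacting C8-C3 double bond.

From the structures alone, the forecaster reasoned that the cyano group should pull density out of C9 and that the acetyl group should deplete the alkene as well. It reasoned that two partners polarised alike would complement each other poorly, and that the disubstituted, halogen-bearing alkene should push the barrier up somewhat from that of a simple alkene. For the reaction energy, the forecaster argued that trading two pi bonds for two sigma bonds should release a great deal of energy, and it thought that the loss of enone conjugation would trim this a little.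

Now the numbers need a convention: energies are given in electronic energy at ωB97M-V/def2-TZVP//B3LYP-D3(BJ)/def2-SVP in the gas phase, unless something else is named, and a barrier is counted from the separated molecules. For the climb to the saddle point the calculation gives a barrier of 13.2 kcal/mol in electronic energy above the separated molecules at ωB97M-V/def2-TZVP//B3LYP-D3(BJ)/def2-SVP in the gas phase. The blind forecast of 14.5 kcal/mol for the barrier in electronic energy above the separated molecules at ωB97M-V/def2-TZVP//B3LYP-D3(BJ)/def2-SVP in the gas phase lies 1.3 kcal/mol over the calculated value and counts as a hit. On the energy of the ring closure as a whole, the blind forecast of -40.0 kcal/mol for the reaction energy in electronic energy between the separate, relaxed molecules of the two sides at ωB97M-V/def2-TZVP//B3LYP-D3(BJ)/def2-SVP in the gas phase lies 8.0 kcal/mol over the calculated value.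

That same saddle point can be quoted in other kinds of energy. With the vibrational ground state included, going from electronic energy to electronic energy with zero-point energy at B3LYP-D3(BJ)/def2-SVP in the gas phase moves the barrier, counted from the separated molecules, by 0.1 kcal/mol, which counts as about the same. The enthalpy of activation is the heat content of the transition state minus that of the starting molecules, thermal terms included. Here going from electronic energy to enthalpy at B3LYP-D3(BJ)/def2-SVP in the gas phase moves the barrier, counted from the separated molecules, by 0.4 kcal/mol, which counts as about the same. The free energy is another matter: going from electronic energy to free energy (harmonic, 1 atm) at B3LYP-D3(BJ)/def2-SVP in the gas phase raises the barrier, counted from the separated molecules, by 11.2 kcal/mol. The result is a barrier of 24.4 kcal/mol in free energy (harmonic, 1 atm) above the separated molecules at ωB97M-V/def2-TZVP//B3LYP-D3(BJ)/def2-SVP in the gas phase. Treating the low modes differently leads to a barrier of 25.1 kcal/mol in free energy (low modes after Grimme, 1 atm) above the separated molecules at ωB97M-V/def2-TZVP//B3LYP-D3(BJ)/def2-SVP in the gas phase. Changing the standard state as well leaves a barrier of 23.2 kcal/mol in free energy (low modes after Grimme, 1 M) above the separated molecules at ωB97M-V/def2-TZVP//B3LYP-D3(BJ)/def2-SVP in the gas phase.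

Last, the method itself, on unchanged geometries: the barrier in electronic energy above the separated molecules in the gas phase, always with the saddle point and the minima on both sides as optimised at B3LYP-D3(BJ)/def2-SVP, comes to 9.8 kcal/mol at B3LYP-D3(BJ)/def2-SVP, 12.1 kcal/mol at B3LYP-D3(BJ)/def2-TZVP, 10.1 kcal/mol at PBE0-D3(BJ)/def2-SVP and 13.2 kcal/mol at ωB97M-V/def2-TZVP. With the basis set changed, going from B3LYP-D3(BJ)/def2-SVP to B3LYP-D3(BJ)/def2-TZVP//B3LYP-D3(BJ)/def2-SVP, in electronic energy in the gas phase, raises the barrier, counted from the separated molecules, by 2.3 kcal/mol. With the functional changed, going from B3LYP-D3(BJ)/def2-SVP to PBE0-D3(BJ)/def2-SVP//B3LYP-D3(BJ)/def2-SVP, in electronic energy in the gas phase, moves the barrier, counted from the separated molecules, by 0.3 kcal/mol, which counts as about the same.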